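Which bonds have to be made and broken in `C[Se@:5](=[O:8])[C:9](C)(C)[CH2:4]Cc1ccco1>>C[Se:5][OH:8].C[C:9](C)=[CH:4]Cc1ccco1`, and what barrier does the step have?

H4-O8 has to form, while H4-C4 and C9-Se5 have to break. The step drawn here, read from left to right, is a selenoxide syn elimination. The reactant is a single molecule, and Se5 is its stereocentre: it carries a methyl group, the doubly bonded O8 and C9. C9 carries two methyl groups and C4 besides. C4 is a methylene carbon, and H4 is one of its two hydrogens. C4 is also joined to a second methylene group, which carries a furan. That furan is a ring of five atoms, one of them oxygen, attached through a carbon next to the ring oxygen. The step gives two molecules. In the first, Se5 bears its methyl group and a single bond to O8, and O8 bears the former H4. The second is an alkene: C4-C9 rises to a double bond, C9 bears its two methyl groups, and C4 bears its remaining hydrogen and the methylene group with the furan.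

On geometries from B3LYP-D3(BJ)/def2-SVP throughout: electronic energies in the gas phase, with barriers from the reactant at its lowest located minimum. This step's barrier is 24.8 kcal/mol at M06-2X/def2-TZVP and 25.4 kcal/mol at ωB97M-V/def2-TZVP: it moves by +0.6 kcal/mol. In its class the 151 steps computed alike have a median move of +0.7 kcal/mol; the middle eight tenths reach from +0.4 kcal/mol to +1.1 kcal/mol: this step lies inside that span. What carries over to a next step computed alike is the barrier at M06-2X/def2-TZVP plus the class's median, with an allowance of 0.4 kcal/mol, as an estimate of the barrier at ωB97M-V/def2-TZVP: the sum lay that near in eight of ten or more of the steps counted. With nothing added this step's barriers at M06-2X/def2-TZVP and at ωB97M-V/def2-TZVP lie 0.6 kcal/mol apart; adding the median gives 25.5 kcal/mol and leaves 0.1 kcal/mol: within the allowance. The 151 steps counted include this step.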